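In `[H]/N=C(/C)[N@@+:8](N)([CH:1]=C)[CH2-:4]>>[H]/N=C(/C)[N:8](N)[CH2:4][CH:1]=C`, the groups at the reacting atoms can be read off as drawn: N8 carries a formal positive charge and four substituents, C4 is a methylene end with a formal negative charge, and C1 is the inner carbon of a vinyl group. In this step, as in every member of its class, a carbon-carbon bond forms and a carbon-nitrogen bond breaks; the members are steps that start from one molecule, all from a public data set and recomputed here. The sorting looks at the changing bonds and at which of them share an atom, at nothing beyond in the molecule; the members hold up to 10 non-hydrogen atoms. Besides C4 and C1, N8 bears an amino group and an imine carbon that also holds a methyl group and a double bond to a nitrogen with one hydrogen. C4 holds two hydrogens and C1 one, and the double bond of the vinyl group runs from C1 to a terminal methylene carbon. C1 and C4 are both bonded to N8, so the new bond joins two neighbours of one nitrogen. In the step, the C4-C1 bond forms and the N8-C1 bond breaks. The product is neutral, with a new allyl group on N8: C4 now links N8 to C1, C1 bears C4 in place of N8, and N8 has three substituents and no formal charge. Electronic energies in the gas phase, barriers from the minimum at the reactant end of the path; both levels on geometries from B3LYP-D3(BJ)/def2-SVP. 11.3 kcal/mol at M06-2X/def2-TZVP, 13.1 kcal/mol at ωB97M-V/def2-TZVP: this step's barrier moves by +1.8 kcal/mol between the two. The 155 steps of its class computed alike show -0.4 kcal/mol in the median for that change, eight of ten between -1.3 kcal/mol and +1.2 kcal/mol: this step lies over the upper end of that span. A small median move, -0.4 kcal/mol: the allowance is what to mind; for a next step computed alike expect the barrier at ωB97M-V/def2-TZVP within 1.6 kcal/mol of its barrier at M06-2X/def2-TZVP plus the class's median: of the steps counted, eight of ten or more bear that out. If nothing is added, this step's barrier at M06-2X/def2-TZVP is 1.8 kcal/mol off the one at ωB97M-V/def2-TZVP; once the median is added the distance is 2.2 kcal/mol (the sum: 10.9 kcal/mol): outside the allowance; on this step the median added makes the miss larger, not smaller. This step is itself among the 155 steps counted.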